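`CCC(=O)/[CH:5]=[S+:3]/[O-:4].FC(F)(F)[C:8]#[CH:2]`

Two bonds have to be made, C5-C2 and O4-C8, in the step `CCC(=O)/[CH:5]=[S+:3]/[O-:4].FC(F)(F)[C:8]#[CH:2]>>CCC(=O)[C@H:5]1[S:3][O:4][C:8](C(F)(F)F)=[CH:2]1`. No bond is drawn as broken outright. C5-S3 drops to a single bond, and C2-C8 goes from the triple bond of the alkyne to the double bond of the new ring, while S3-O4 is drawn single on both sides.

In the sulfine, C5 carries a hydrogen and the carbonyl group and is double-bonded to S3, which bears the positive charge; O4 bears the negative charge and hangs on S3. In the alkyne, C2 carries a hydrogen and C8 the trifluoromethyl group. The drawn product has a ring of five atoms and no formal charges. In it, S3 has single bonds to C5 and O4, and C5 is joined to a hydrogen, the carbonyl carbon, S3 and C2.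

As drawn, from left to right, this step is a 1,3-dipolar cycloaddition of a sulfine (a thiocarbonyl oxide) to an alkyne. This sulfine has two forms, and this step starts from the one with the larger group on carbon across from the oxygen; its barrier and reaction energy count from that form alone.

Two conventions hold for everything that comes next. The setting, unless another is named: electronic energy, B3LYP-D3(BJ)/def2-SVP, the gas phase, with a barrier measured from the complex of the two partners. The bond orders are of Wiberg's kind, in the IAO basis.

Take C5 with C2, and O4 with C8. How far apart do these pairs stand at a point on the climb, what are their bond orders there, and what is the energy? 25% of the way along the stretch of the path in which the bonds change, the electronic energy at B3LYP-D3(BJ)/def2-SVP in the gas phase lies 14.9 kcal/mol above the complex of the two partners; C5-C2 measures 2.41 Å (bond order 0.15), O4-C8 measures 2.29 Å (0.14).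

Now the top of the climb. Where in the stretch does the transition state lie? The transition state is reached at 41% of the stretch of the path in which the bonds change.

How high does it stand? The climb to it comes to a barrier of 17.9 kcal/mol in electronic energy above the complex of the two partners at B3LYP-D3(BJ)/def2-SVP in the gas phase. Beside it stands a barrier of 25.5 kcal/mol in electronic energy above the complex of the two partners at ωB97M-V/def2-TZVP//B3LYP-D3(BJ)/def2-SVP in the gas phase. At the transition state the reacting atoms form a ring of five atoms, and the arrangement on C5 is s-trans: the oxygen of the carbonyl group lies on the side of its bond to C5 away from the double bond C5-S3.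

How far have C5-C2 and O4-C8 come at that point? Early or late is judged here by the bond orders: on average the two forming bonds have come 31% of their way at the transition state (early under 40%, late over 60%), which makes it early; the place on the way, in per cent of the stretch, is a second measure. The path has a single stage.

Return to the same two pairs of atoms, C5 with C2 and O4 with C8. What do they measure at the close of the stretch in which their bonds change? 100% of the way along the stretch of the path in which the bonds change, the electronic energy at B3LYP-D3(BJ)/def2-SVP in the gas phase lies 38.8 kcal/mol below the complex of the two partners; C5-C2 measures 1.59 Å (bond order 0.97), O4-C8 measures 1.42 Å (1.00). The point at 100% of that stretch is not the path's end: its energy stands 20.7 kcal/mol above the minimum at the product end of the path. The calculation gives a reaction energy of -59.5 kcal/mol in electronic energy between the minima at the two ends of the path at B3LYP-D3(BJ)/def2-SVP in the gas phase. Oxidised sulfur needs a larger basis than def2-SVP. B3LYP-D3(BJ)/def2-SVP puts this step's reaction energy too low: on the same geometries ωB97M-V/def2-TZVP gives -50.1 kcal/mol.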